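Student: Which bonds change in this fluorinated ethylsilane, and how high is the barrier of the step?

Tutor: Start with the groups on the reacting atoms, as drawn in `N#Cc1cccc([C@@H:3]([F:8])[CH2:4][SiH3:6])c1>>N#Cc1cccc([CH:3]=[CH2:4])c1.[F:8][SiH3:6]`. On the left, C3 carries the fluorine F8, one hydrogen and a benzene ring, and it is a stereocentre. That ring holds a cyano group meta to the side chain. Next to C3 stands C4, a methylene carbon, and C4 bears the silyl group, whose silicon Si6 has three hydrogens. The step drawn here, read from left to right, is a four-centre beta-elimination of a 2-substituted ethylsilane. The reacting atoms are C3, C4, Si6 and F8. Si6-F8 forms, Si6-C4 and C3-F8 break, and C4-C3 rises to a double bond. The organic product is the vinyl compound `[CH2:4]=[CH:3]c1cccc(C#N)c1`, in which C3 and C4 share the new double bond, C3 now bears one hydrogen and the ring, and C4 bears two hydrogens. The second product is fluorosilane, `[F:8][SiH3:6]`, with its new bond from Si6 to F8. B3LYP-D3(BJ)/def2-SVP, gas phase, for energies, geometries and harmonic frequencies alike; in this class one molecule passes through the saddle point, and both barriers count from the reactant at its lowest located minimum. The energy that vibrations keep at absolute zero, the zero-point energy, differs between starting point and saddle point: that difference is added to the electronic barrier. In electronic energy the barrier is 33.1 kcal/mol, with zero-point energy 31.7 kcal/mol: this step's correction comes to -1.4 kcal/mol. The class is counted over 138 steps: their median correction is -1.5 kcal/mol, and four in five of them fall between -1.8 kcal/mol and -1.1 kcal/mol; the step told here lies inside that range. With 1.5 kcal/mol taken off, the electronic barrier met the barrier with zero-point energy within 0.4 kcal/mol in at least four of five counted steps; the same serves for a further step of the class. The rule's answer for this step is 31.6 kcal/mol, the calculated barrier 31.7 kcal/mol; they part by 0.1 kcal/mol: inside the margin.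

How often such an estimate holds was counted on some computed cases of the class; for further cases it may hold less often.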